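What happens when this enamine meets acetamide, and how high is the barrier of the step?

Start with the groups on the reacting atoms in the reaction as drawn, `C/[CH:8]=[C:3](/C)N.C[C:5](=O)[NH2:6]>>C[C:5](=O)[C:3](C)(N)[CH:8](C)[NH2:6]`: C3 bears an amino group and a methyl group, C8 a methyl group and a hydrogen, C5 a methyl group and a carbonyl oxygen, and N6 two hydrogens. A carbon-carbon bond forms, a carbon-nitrogen bond forms, a carbon-nitrogen bond breaks and a carbon-carbon double bond becomes a single bond: this pattern the step shares with the other members of its class, steps that start from two molecules, all from a public data set, all recomputed at one level. For the class it counts which bonds change and which of them share an atom, nothing else in the molecules; no member has more than 10 non-hydrogen atoms.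

One molecule is an enamine, with its double bond between C3 and C8. The other is acetamide, and C5-N6 is its amide bond. That amide bond breaks, and its two atoms end up on the two carbons of the double bond. C5 forms a new bond to C3, the carbon that bears the amino group, and N6 forms a new bond to C8, the carbon that bears the hydrogen. C3-C8 drops to a single bond. At the saddle point the reacting atoms make a ring of four atoms, in the sequence C3, C5, N6, C8. New in the product, `C[C:5](=O)[C:3](C)(N)[CH:8](C)[NH2:6]`, are an acetyl group on C3 and an amino group on C8: N6 is now that amino nitrogen, and C5 is now a ketone carbon.

In this class two molecules meet at the saddle point; its barriers here are measured from the separated molecules, at B3LYP-D3(BJ)/def2-SVP, on that level's own geometries and harmonic frequencies, each gas ideal at 1 atm, 298.15 K. Zero-point energy, thermal enthalpy and entropy all change on the way up; the first two changes, and minus the temperature times the third, make the electronic barrier a free energy of activation. This step has an electronic barrier of 54.0 kcal/mol; in free energy it stands at 70.5 kcal/mol: a correction of +16.5 kcal/mol. +16.4 kcal/mol is the entropy term by itself: where two molecules moved and turned freely, one unit does so at the saddle point, and the rest has become vibration. 210 of this class's steps give a median correction of +14.1 kcal/mol; their middle four fifths span +12.6 kcal/mol to +15.5 kcal/mol; the step told here lies over that range. With 14.1 kcal/mol added, the electronic barrier met the barrier in free energy within 1.5 kcal/mol in at least four of five counted steps; the same serves for a further step of the class. Here: 68.1 kcal/mol by the sum, 70.5 kcal/mol by the calculation: 2.4 kcal/mol apart, outside the margin.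

How often such an estimate holds was counted on some computed cases of the class; for further cases it may hold less often.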